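`C1CC1[N+:2](=[CH2:8])[O-:5].C[N:7]=[CH2:9]`

Five atoms make up the ring where the bonds change: C8, N2 and O5 on the one partner, N7 and C9 on the other. Here is the step as drawn: `C1CC1[N+:2](=[CH2:8])[O-:5].C[N:7]=[CH2:9]>>C[N:7]1[CH2:8][N:2](C2CC2)[O:5][CH2:9]1`. The step drawn here, read from left to right, is a 1,3-dipolar cycloaddition of a nitrone to an imine. Reading the drawing: C8-N7 forms and O5-C9 forms, so the two partners close into one five-membered ring. C8-N2 drops to a single bond, and N7-C9 drops to a single bond too. The cyclopropyl group stays on N2 and the methyl group stays on N7, both outside the ring. The transition state is exo, with methyl as the reference group.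

Note to self: this is one saddle point, yet "the barrier" comes as several numbers. How high is it, in which kind of energy, and counted from where? Bare electronic energy comes first. What follows is electronic energy at ωB97M-V/def2-TZVP on geometries from B3LYP-D3(BJ)/def2-SVP in the gas phase wherever nothing else is named, with each barrier counted from the separated molecules. The calculation gives a 14.8 kcal/mol barrier in electronic energy above the separated molecules at ωB97M-V/def2-TZVP//B3LYP-D3(BJ)/def2-SVP in the gas phase.

What happens as the thermal terms come in, one kind of energy at a time? With zero-point energy, the same saddle point shows a 17.1 kcal/mol barrier in electronic energy with zero-point energy above the separated molecules at ωB97M-V/def2-TZVP//B3LYP-D3(BJ)/def2-SVP in the gas phase. Next comes a 16.2 kcal/mol barrier in enthalpy above the separated molecules at ωB97M-V/def2-TZVP//B3LYP-D3(BJ)/def2-SVP in the gas phase. Then there is a 29.5 kcal/mol barrier in free energy (harmonic, 1 atm) above the separated molecules at ωB97M-V/def2-TZVP//B3LYP-D3(BJ)/def2-SVP in the gas phase. Swapping the treatment of the low modes leaves a 29.8 kcal/mol barrier in free energy (low modes after Grimme, 1 atm) above the separated molecules at ωB97M-V/def2-TZVP//B3LYP-D3(BJ)/def2-SVP in the gas phase. A standard state is the fixed reference concentration of every dissolved species at which a free energy is quoted. Changing the standard state brings a 27.6 kcal/mol barrier in free energy (harmonic, 1 M) above the separated molecules at ωB97M-V/def2-TZVP//B3LYP-D3(BJ)/def2-SVP in the gas phase and a 27.9 kcal/mol barrier in free energy (low modes after Grimme, 1 M) above the separated molecules at ωB97M-V/def2-TZVP//B3LYP-D3(BJ)/def2-SVP in the gas phase.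

Now the zero of the count. Everything up to here starts from the separated molecules. The two partners also form a complex, and from that point the calculation has a 16.9 kcal/mol barrier in electronic energy above the complex of the two partners at ωB97M-V/def2-TZVP//B3LYP-D3(BJ)/def2-SVP in the gas phase. Free energy on the same zero comes to a 20.9 kcal/mol barrier in free energy (harmonic, 1 M) above the complex of the two partners at ωB97M-V/def2-TZVP//B3LYP-D3(BJ)/def2-SVP in the gas phase.

Where does the step lead? The step shows a reaction energy in electronic energy between the minima at the two ends of the path at ωB97M-V/def2-TZVP//B3LYP-D3(BJ)/def2-SVP in the gas phase that comes to -21.1 kcal/mol. The geometry level shows a reaction energy in electronic energy between the minima at the two ends of the path at B3LYP-D3(BJ)/def2-SVP in the gas phase that comes to -16.2 kcal/mol.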